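The bonds at stake in `CCO[C:10]1=[CH:5][CH2:12][CH2:13][CH:7]=[C:11]1C.Cl[C:4]#[CH:8]>>CCO[c:10]1[cH:5][cH:12][cH:13][cH:7][c:11]1C.Cl[CH:4]=[CH2:8]` are H12-C8 and H13-C4, which have to be made, and H12-C12 and C13-H13, which have to be broken. As drawn, from left to right, this step is a transfer of two hydrogens from a cyclohexadiene to an alkyne, drawn as one step. The cyclohexadiene `CCO[C:10]1=[CH:5][CH2:12][CH2:13][CH:7]=[C:11]1C` is a six-membered carbon ring. C10 is double-bonded to C5 and C11 to C7, and C10 and C11 are joined to each other, which makes the two double bonds conjugated. C10 carries an ethoxy group and C11 a methyl group. C12 and C13 are neighbouring methylene carbons of the ring, each with two hydrogens: H12 is one of the pair on C12, and H13 is one of the pair on C13. The alkyne `[CH:8]#[C:4]Cl` has a C8-C4 triple bond, with chlorine on C4 and hydrogen on C8. H12 passes from C12 to C8, and H13 passes from C13 to C4. What is new is a benzene ring in `CCO[c:10]1[cH:5][cH:12][cH:13][cH:7][c:11]1C`, where C12 and C13 each bear one hydrogen, and a C8-C4 double bond in `[CH2:8]=[CH:4]Cl`, with the former H13 on C4 beside the chlorine and the former H12 on C8 beside its original hydrogen. Electronic energies in the gas phase, barriers from the separated molecules; both levels on geometries from B3LYP-D3(BJ)/def2-SVP. The barrier of this step: 27.4 kcal/mol at B3LYP/def2-SVP; 22.2 kcal/mol at B3LYP-D3(BJ)/def2-SVP; the move, -5.2 kcal/mol. The median move among 46 steps of its class computed alike is -5.3 kcal/mol; between -6.9 kcal/mol and -4.4 kcal/mol fall eight of ten moves: this step lies inside that span. For a next step computed alike, put the B3LYP-D3(BJ)/def2-SVP barrier at the B3LYP/def2-SVP barrier plus the class's median, allowance 1.6 kcal/mol: of the steps counted, eight of ten or more bear that out. The bare distance between this step's two barriers is 5.2 kcal/mol; after the median is added the sum, 22.1 kcal/mol, stands 0.1 kcal/mol away, within the allowance. None of the 46 steps counted is this step. With the geometries unchanged, a better level, ωB97M-V/def2-TZVP, gives this step a barrier of 33.1 kcal/mol.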